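Which groups sit on or next to the reacting atoms? The step as drawn: `C[C@@H:2]1[CH:8]=[C:7](c2ccc([N+](=O)[O-])cc2)[CH2:9][O:6][C:1]1=O>>C/[CH:2]=[CH:8]/[C:7](c1ccc([N+](=O)[O-])cc1)=[CH2:9].O=[C:1]=[O:6]`.

The step drawn here, read from left to right, is a retro-hetero-Diels-Alder loss of carbon dioxide from a 3,6-dihydro-2-pyranone to a diene.

What stands on the carbon atoms of the ring? The reactant `C[C@@H:2]1[CH:8]=[C:7](c2ccc([N+](=O)[O-])cc2)[CH2:9][O:6][C:1]1=O` holds a six-membered ring of five carbon atoms and one oxygen atom, running C2, C8, C7, C9, O6, C1 and back to C2. C2 carries a methyl group and one hydrogen, and it is a stereocentre as drawn. C8 carries one hydrogen and is joined to C7 by the one carbon-carbon double bond of the ring. C7 carries the para-nitrophenyl group. C9 is a methylene group that links C7 to O6.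

What sits at the other side of the ring? C1 is the carbonyl carbon of the ester group: it holds an oxygen outside the ring by a double bond, and it is singly bonded to O6 and to C2. The methyl-bearing C2 therefore stands between the carbonyl carbon and the alkene carbon C8. The nitro group stands on the benzene ring, para to the bond that leads to C7, and it is bonded to none of the six labelled atoms.

Which bonds break? Two bonds break, C2-C1 and C9-O6, and both end on the O6-C1 unit. C1 parts from C2, and O6 parts from C9. The six-membered ring opens at these two places, and no bond forms between atoms that were apart.

What becomes of the bonds that remain? O6-C1 rises to a double bond. With the oxygen that C1 already holds, this gives carbon dioxide, `O=C=O`. C2-C8 rises to a double bond, C7-C9 rises to a double bond, and C8-C7 drops to a single bond.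

What is left on the carbon chain? The four carbon atoms C2, C8, C7 and C9 make up the diene `[CH2:9]=[C:7](/[CH:8]=[CH:2]/C)c1ccc([N+](=O)[O-])cc1`. The methyl group stands on its end carbon C2, which has lost its stereocentre and is drawn with a trans double bond to C8. The para-nitrophenyl group stands on the inner carbon C7, and C9 is the terminal methylene group.

A bond's progress is the share made of its change in Wiberg bond order from end to end of the path; the energies, electronic, in the gas phase, at B3LYP-D3(BJ)/def2-SVP, count from the minimum at the reactant end of the path.

The barrier comes to 39.7 kcal/mol, the reaction energy to -2.4 kcal/mol.

The saddle point in numbers: C2-C1 1.85 Å (bond order 0.54) and C9-O6 2.09 Å (bond order 0.33).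

There the two breaking bonds have come 54% of their way on the mean; in its class, 409 steps computed alike, the median is 53% and eight of ten lie between 50% and 56%: this step lies inside that span.

Up to a reaction energy of -0.4 kcal/mol, their median, these steps make up the half with the lower reaction energies, with saddle points at a median of 53%; the other half at 54%: within a point of each other: in this class the two halves do not part; this step is of the half with the lower reaction energies.

Three classes computed alike, in the order of their median reaction energies, each with that median and with the median of how far the bonds have come at its saddle points: 145 steps of the kind a 1,3-dipolar cycloaddition of an azide to an alkyne: -66.6 kcal/mol, 22%; 90 steps of the kind a [3,3]-sigmatropic rearrangement of an allylic imidate to an amide (the Overman type): -19.1 kcal/mol, 45%; this step's own class, 409 steps: -0.4 kcal/mol, 53%.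

In 0 of every 100 steps of this step's class the bond that stands in C2-C1's place is further along at the saddle point than the one in C9-O6's, in 100 the other way round; in 0 the two are level or no call can be made; in this step C9-O6 is the further along.

On a next step of this step's class allow for 3 points to either side of the class's median: eight of ten or more of its steps lie within that.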